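Three bonds are on the board for us today, and all of them belong to this reaction, `[CH2:4]=[O+:9][O-:7].N#Cc1cccc(C[OH:5])c1>>N#Cc1cccc(C[O:5][CH2:4][O:9][OH:7])c1`: C4-O5 forms, O7-H5 forms, and O5-H5 breaks. As drawn, from left to right, this step is a gas-phase addition of the O-H bond of a single water or alcohol molecule across a carbonyl oxide.

Let us read the left side slowly. In `[CH2:4]=[O+:9][O-:7]` we have a chain of three heavy atoms: C4 is a methylene end, double-bonded to O9; O9 carries the formal positive charge and is singly bonded to O7, which carries the formal negative charge. In `N#Cc1cccc(C[OH:5])c1` there is a six-membered carbon ring with two substituents, a cyano group and a methylene that bears O5, and O5 carries H5. The ring, the cyano group and the methylene that holds O5 stay as drawn on both sides, so our attention can stay on five atoms: C4, O5, O7, O9 and H5.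

Now the right side, `N#Cc1cccc(C[O:5][CH2:4][O:9][OH:7])c1`. Here C4 is bonded to O5 and to O9, O9 is bonded to O7, and O7 carries the former H5. Both formal charges are gone. C4-O9 drops to a single bond. In the drawing H5 sits on O5 on the left and on O7 on the right.

What we want to know now is what the path does between these two drawings. Two conventions go on the board for that. What follows is electronic energy at B3LYP-D3(BJ)/def2-SVP in the gas phase wherever nothing else is named, with each barrier counted from the complex of the two partners. By bond order is meant the Wiberg bond order in the IAO basis, by charge the IAO charge.

Let us keep our eyes on C4, O5, O7 and H5: 2% into the stretch of the path in which the bonds change, the electronic energy at B3LYP-D3(BJ)/def2-SVP in the gas phase stands at 2.2 kcal/mol above the complex of the two partners; C4-O5 is 2.34 Å long (bond order 0.13), O7-H5 is 1.74 Å long (0.12), O5-H5 is 1.00 Å long (0.75).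

Where does the transition state lie? The transition state lies at 32% of the stretch of the path in which the bonds change. How high does it stand? The calculation finds a barrier of 4.1 kcal/mol in electronic energy above the complex of the two partners at B3LYP-D3(BJ)/def2-SVP in the gas phase. Beside it we write a barrier of 3.9 kcal/mol in electronic energy above the complex of the two partners at ωB97M-V/def2-TZVP//B3LYP-D3(BJ)/def2-SVP in the gas phase. How far have the bond changes come there? Judged by how far the bond changes have come at the transition state, 22% on average (under 40% early, over 60% late), the transition state is early; the per cent of the stretch says where it lies on the way, which is another measure. Along the path the bonds change in one stage.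

Now we look again at C4-O5, O7-H5 and O5-H5, the three bonds on our list: 75% into the stretch of the path in which the bonds change, the electronic energy at B3LYP-D3(BJ)/def2-SVP in the gas phase stands at 21.3 kcal/mol below the complex of the two partners; C4-O5 is 1.65 Å long (bond order 0.80), O7-H5 is 0.99 Å long (0.74), O5-H5 is 1.65 Å long (0.13). At 75% of that stretch the path is not yet at its end: the energy there lies 21.3 kcal/mol above the minimum at the product end of the path. In the calculation the step carries a reaction energy of -42.6 kcal/mol in electronic energy between the minima at the two ends of the path at B3LYP-D3(BJ)/def2-SVP in the gas phase.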